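Let us begin at the reactant end of the path, before any bond has started to change. What do you have in front of you? The reaction as drawn is `C[B:5](C)[CH2:8]/[CH:2]=[CH:1]\CC#N>>C[B:5](C)[C@H:1](CC#N)[CH:2]=[CH2:8]`.

Read the left side with me. The boron atom, B5, carries three carbons: two methyl groups and the methylene carbon C8. C8 is joined to C2, and C2 is joined to C1 by the double bond, so the chain C8, C2, C1 is an allyl unit with boron at its methylene end. What sits on C1? One hydrogen and a cyanomethyl group, that is, a methylene carrying the cyano group. C2 carries one hydrogen, and C8 carries two. You will find no formal charge anywhere in the drawing.

Now the right side. Boron, with its two methyl groups, sits on C1. C1 carries four different things: B5, a hydrogen, the cyanomethyl group and C2, and the drawing gives this centre a defined configuration. C2 and C8 make up a terminal vinyl group, with C8 as its methylene end.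

The step drawn here, read from left to right, is a 1,3-borotropic shift of an allylboron compound.

Which bonds have to change? Take them one by one. B5-C1 forms. B5-C8 breaks. And the carbon chain? C8-C2 rises to a double bond, and C2-C1 drops to a single bond. Boron thus ends up on the opposite end of the chain, and the double bond has moved over by one position.

Does anything else take part? The two methyl groups stay on boron on both sides of the arrow, and the cyanomethyl group stays on C1 with its cyano group intact. None of their bonds changes as drawn.

So compare the two ends of the chain. C8, the end that boron leaves, carries two hydrogens. C1, the end that boron reaches, carries one hydrogen and the cyanomethyl group. That group is what tells the two ends apart. One molecule goes in, one molecule comes out, and both hold the same atoms.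

A bond's progress is the share made of its change in Wiberg bond order from end to end of the path; the energies, electronic, in the gas phase, at B3LYP-D3(BJ)/def2-SVP, count from the minimum at the reactant end of the path.

The step has a barrier of 16.8 kcal/mol and a reaction energy of +1.2 kcal/mol.

The saddle point has B5-C1 at 1.89 Å (bond order 0.54) and B5-C8 at 1.80 Å (bond order 0.61).

At the saddle point the two forming and breaking bonds have come 47% of their way on the mean; its class, 135 steps computed alike, has a median of 54%, with eight of ten from 49% to 59%: this step lies under the lower end of that span.

Halved at the median of their reaction energies, +4.5 kcal/mol, these steps show a median of 52% at the saddle points of the less uphill half and of 54% in the other half: 2 points apart, the less uphill half the less far along, but step by step the tie is weak (a correlation of +0.49 between reaction energy and progress; under +0.50): in this class the two halves do not part clearly; this step is of the less uphill half.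

Beside two other classes computed alike, from the most downhill on, each with its median reaction energy and the median of how far the bonds have come at its saddle points: 239 steps of the kind a loss of carbon dioxide from a dioxazolone to an isocyanate (the Lossen type): -46.1 kcal/mol, 45%; 39 steps of the kind a 1,4-shift of a hydrogen from the syn alkyl group of a carbonyl oxide to its end oxygen: -17.0 kcal/mol, 43%; this step's own class, 135 steps: +4.5 kcal/mol, 54%.

A next step of this step's class has 5 points to allow for around the class's median: eight of ten or more of its steps keep within that.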